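In the reaction `CC[c:2]1o[cH:6][c:4](N)[cH:1]1>>CC[C:2]12O[CH:6]1[C:4](N)=[CH:1]2`, the bond that has to form is C2-C6, and the bonds that have to change order are C2-C1, C4-C1 and C4-C6. This step is classed by the bonds that change in it: a carbon-carbon bond forms, an aromatic carbon-carbon bond becomes a double bond, two aromatic carbon-carbon bonds become single bonds and two aromatic carbon-oxygen bonds become single bonds; the other members are steps that start from one molecule, taken from a public data set and computed anew, that share this pattern. In the steps of one class the same bonds change and the same ones share an atom; the members have at most 10 non-hydrogen atoms. The reactant is a furan bearing two groups: a five-membered aromatic ring that runs from the oxygen through C2, C1, C4 and C6 back to the oxygen. C2 carries an ethyl group, C4 carries an amino group, and C1 and C6 each carry one hydrogen. C2 and C6 are the two ring carbons bonded to the oxygen, and they share no bond in the reactant. The step joins these two carbons, with C2-C6 as the new bond. C2-C1 drops to a single bond, C4-C6 drops to a single bond, and C4-C1 rises to a double bond. The product has two rings that share the C2-C6 bond: a three-membered ring of the oxygen, C2 and C6, and a four-membered ring of C2, C6, C4 and C1. C2 now bears the ethyl group, the oxygen and single bonds to C1 and C6. C6 bears its hydrogen, the oxygen and single bonds to C2 and C4. C4 bears the amino group and C1 its hydrogen, and these two carbons hold the one double bond of the product. In this class one molecule passes through the saddle point; level, geometries and harmonic frequencies: B3LYP-D3(BJ)/def2-SVP; an ideal gas, 298.15 K, 1 atm; barriers count from the minimum at the reactant end of the path. To reach a free energy of activation the electronic barrier is corrected for zero-point energy, for thermal enthalpy and, through minus the temperature times its change, for entropy. This step's barrier is 92.0 kcal/mol in electronic energy and 88.5 kcal/mol in free energy: a correction of -3.5 kcal/mol. One molecule keeps its translation and nearly all its rotation: the entropy term alone comes to -0.4 kcal/mol. Counted over 57 of the class's steps, the correction has a median of -2.7 kcal/mol; the middle four fifths reach from -3.5 kcal/mol to -1.8 kcal/mol; the step told here lies at the lower end of that range. The rule to carry over: electronic barrier less 2.7 kcal/mol gives the barrier in free energy, within 0.9 kcal/mol for at least four in five counted steps. What the median correction gives here, 89.3 kcal/mol, misses the computed 88.5 kcal/mol by 0.8 kcal/mol: inside the margin.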